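Groups at the reacting atoms, straight off the drawing. The azimine `C/[N:6]=[N+:4](\C)[N-:8]C(=O)C(F)(F)F` is a chain of three nitrogens, N6, N4 and N8, and each of them bears one substituent. N6, at one end, carries a methyl group. N4, in the middle, carries a methyl group too, along with the formal positive charge. N8, at the other end, carries the formal negative charge and a trifluoroacetyl group: the carbonyl carbon is bonded directly to N8, and the carbon beyond the carbonyl holds three fluorines. The alkyne `C[C:7]#[CH:1]` is propyne, with a triple bond C1-C7. C7 is the internal alkyne carbon and carries a methyl group; C1 is the terminal carbon and carries a hydrogen. The product is `C[N:6]1[N:4](C)[N:8](C(=O)C(F)(F)F)[C:7](C)=[CH:1]1`, a five-membered ring with no formal charges.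

As drawn, from left to right, this step is a 1,3-dipolar cycloaddition of an azimine to an alkyne.

Now the bonds, atom by atom. Two bonds form, and each links an end of the nitrogen chain to an alkyne carbon. N6-C1 forms between the methyl-bearing end nitrogen and the terminal carbon. N8-C7 forms between the acylated nitrogen and the methyl-bearing alkyne carbon. These two new bonds close the ring, which runs N6, N4, N8, C7, C1 and back to N6. N6-N4 is a double bond in the azimine and drops to a single bond in the product. C1-C7 is a triple bond in propyne and drops to a double bond in the ring. N4-N8 is drawn as a single bond on both sides of the arrow. The formal charges on N4 and N8 are gone in the drawn product.

Every substituent stays on its atom. N6 and N4 keep their methyl groups, N8 keeps the trifluoroacetyl group, C7 keeps its methyl group and C1 keeps its hydrogen. So in the ring, N8 with its acyl group is bonded to C7 with its methyl group, and N6 with its methyl group is bonded to C1 with its hydrogen. N4 is the one ring atom bonded to neither alkyne carbon. The carbonyl group and the trifluoromethyl group stand outside the ring, attached through N8.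

At B3LYP-D3(BJ)/def2-SVP in the gas phase: electronic energies, counted from the complex of the two partners; a bond's progress is the share made of its change in Wiberg bond order between the path's two ends. 13.6 kcal/mol is the barrier, -50.6 kcal/mol the reaction energy. The saddle point has N6-C1 at 2.05 Å (bond order 0.38) and N8-C7 at 2.28 Å (bond order 0.25). On the mean the two forming bonds have come 30% of their way at the saddle point; the 158 steps of its class computed alike show a median of 30%, eight of ten between 28% and 32%: this step lies inside that span. Of these steps the half with a reaction energy of -51.5 kcal/mol or under has its saddle points at a median of 29%, the other half at 30%: within a point of each other: in this class the two halves do not part; this step is of the less downhill half. Its class beside two others computed alike, in the order of their median reaction energies; each gives that median and the median of how far the bonds have come at the saddle points: this step's class, 158 steps: -51.5 kcal/mol, 30%; a [2+2] cycloaddition of a ketene with an alkene to a cyclobutanone, 53 steps: -28.4 kcal/mol, 41%; a 1,3-shift of a silyl group from nitrogen to oxygen, 46 steps: +9.2 kcal/mol, 51%. On a next step of this step's class allow for 2 points to either side of the class's median: eight of ten or more of its steps lie within that.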